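In `CC(=O)C[S:2]C` the sulfur S2 carries a methyl group on one side and, on the other, a methylene group joined to a ketone carbonyl. S2 bears no formal charge. In `CCC[CH2:9][Br:7]` the carbon C9 is a primary carbon: it carries Br7 and a propyl chain.

The reaction as drawn is `CC(=O)C[S:2]C.CCC[CH2:9][Br:7]>>CCC[CH2:9][S@@+:2](C)CC(C)=O.[Br-:7]`.

As drawn, from left to right, this step is a bimolecular alkylation of a sulfide by an alkyl halide to a sulfonium salt.

S2-C9 forms and C9-Br7 breaks. On the right-hand side S2 bears a positive formal charge and Br7 stands alone as bromide.

From these structures one would expect S2 to attack C9 from the back and to push Br7 out. The forecaster assumed that the sulfur would stay a soft, polarizable nucleophile. The forecaster reasoned that the ketone would slightly weaken that nucleophile and nudge the barrier upward. The polar medium should help Br7 to leave. The forecaster expected C9-Br7 to stretch noticeably while S2-C9 was still long. C9-Br7 should therefore change before S2-C9. The forecaster reasoned that building up the ion pair would take substantial progress along the path. The transition state should therefore lie late. It expected a single transition state and one continuous stage, with no intermediate and no shoulder.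

For the energies along the path, the level is B3LYP-D3(BJ)/ma-def2-SVP (with p functions on hydrogen) in a conductor-like polarizable continuum model of acetonitrile and the energies are given in electronic energy, unless something else is named; a barrier is counted from the complex of the two partners; the geometries were optimised in that medium too. By bond order is meant the Wiberg bond order in the IAO basis.

The atoms to watch are S2, C9 and Br7: at 24% of the stretch of the path in which the bonds change the electronic energy at B3LYP-D3(BJ)/ma-def2-SVP (with p functions on hydrogen) in a conductor-like polarizable continuum model of acetonitrile is 12.2 kcal/mol above the complex of the two partners, with S2-C9 at 2.77 Å (bond order 0.13), C9-Br7 at 2.33 Å (0.72).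

Where does the transition state lie? The transition state lies at 49% of the stretch of the path in which the bonds change.

The blind forecast that the transition state would be late does not hold: the two forming and breaking bonds have made 47% of their change in bond order at the transition state, on average: by that measure (under 40% early, over 60% late) it is central; where it lies on the way, in per cent of the stretch, is another measure.

Do the two bonds change together or one after the other? C9-Br7 is half changed at 45% of the stretch of the path in which the bonds change, and S2-C9 is half changed at 58% of that stretch.

The blind forecast that C9-Br7 would change before S2-C9 along the path has the numbers leaning in its favour: they put C9-Br7 ahead, though not by enough on every measure for a firm call.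

How high is the barrier? The calculation gives a barrier of 21.7 kcal/mol in electronic energy above the complex of the two partners at ωB97M-V/def2-TZVP//B3LYP-D3(BJ)/ma-def2-SVP (with p functions on hydrogen) in a conductor-like polarizable continuum model of acetonitrile. Along the path itself stands a barrier of 16.1 kcal/mol in electronic energy above the complex of the two partners at B3LYP-D3(BJ)/ma-def2-SVP (with p functions on hydrogen) in a conductor-like polarizable continuum model of acetonitrile.

The blind forecast of 23.0 kcal/mol for the barrier in electronic energy above the complex of the two partners at B3LYP-D3(BJ)/ma-def2-SVP (with p functions on hydrogen) in a conductor-like polarizable continuum model of acetonitrile lies 6.9 kcal/mol over the calculated value.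

On the form of the profile, the blind forecast that the path would run in one stage holds: the path runs in one stage.

The same three atoms, S2, C9 and Br7, come up again: at 77% of the stretch of the path in which the bonds change the electronic energy at B3LYP-D3(BJ)/ma-def2-SVP (with p functions on hydrogen) in a conductor-like polarizable continuum model of acetonitrile is 10.7 kcal/mol above the complex of the two partners, with S2-C9 at 2.19 Å (bond order 0.70), C9-Br7 at 2.85 Å (0.13).

At 77% of that stretch the path is not yet at its end: the energy there lies 17.3 kcal/mol above the minimum at the product end of the path. The step comes out with a reaction energy of -6.6 kcal/mol in electronic energy between the minima at the two ends of the path at B3LYP-D3(BJ)/ma-def2-SVP (with p functions on hydrogen) in a conductor-like polarizable continuum model of acetonitrile.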